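`[CH2:4]=[N+:2]=[N-:5].C[C:3]([N+](=O)[O-])=[CH2:6]>>C[C@@:3]1([N+](=O)[O-])[N:5]=[N:2][CH2:4][CH2:6]1`

`[CH2:4]=[N+:2]=[N-:5].CS(=O)(=O)[C:3](C)=[CH2:6]>>CS(=O)(=O)[C@:3]1(C)[N:5]=[N:2][CH2:4][CH2:6]1`

The pair shown is made of two reactions of a single class: from left to right as drawn, a 1,3-dipolar cycloaddition of a diazo compound to an alkene each time.

The nitro member and the methylsulfonyl member have the same diazo compound on the left-hand side: a chain of three atoms, with C4 bonded to N2 and N2 bonded to N5, a plus charge on N2 and a minus charge on N5. Beside it stands an alkene, its double bond lying between the methylene end C6 and C3. C3 also carries a methyl group and the one group that differs between the two: a nitro group in the nitro member, a methylsulfonyl group in the methylsulfonyl member. The right-hand side of each reaction is a single molecule with a five-membered ring of C3, N5, N2, C4 and C6. Two bonds are new there: C4-C6 joins the old diazo carbon to the methylene end, and N5-C3 joins the end nitrogen to the substituted alkene carbon. C4-N2 drops to a single bond, and C6-C3 drops to a single bond. The formal charges on N2 and N5 are gone. The changed group sits directly on an atom whose bonds change: C3 is a carbon of the double bond on the left and a ring carbon bonded to N5 on the right.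

Lower means further towards the negative; at 1.0 kcal/mol or less apart, two reaction energies are too close to call; the four numbers rest on the structures optimised at B3LYP-D3(BJ)/def2-SVP; one definition serves both members: right-hand side less left-hand side, taken between the separate, relaxed molecules of the two sides; what is compared throughout is the electronic reaction energy in the gas phase.

For the reaction energy at B3LYP/def2-SVP the calculation returns -27.8 kcal/mol for the nitro member and -31.9 kcal/mol for the methylsulfonyl member; the two differ by 4.1 kcal/mol, with the methylsulfonyl member the lower.

The nitro member has a reaction energy of -33.6 kcal/mol at B3LYP-D3(BJ)/def2-SVP, the methylsulfonyl member one of -39.0 kcal/mol; the methylsulfonyl member's reaction energy is the lower of the two, by 5.4 kcal/mol.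

The difference, the methylsulfonyl member's reaction energy less the nitro member's, is itself a reaction energy: that of a formal exchange, the methylsulfonyl member's reaction run forwards and the nitro member's run backwards.

Between B3LYP/def2-SVP and B3LYP-D3(BJ)/def2-SVP the shifts in reaction energy are -5.8 kcal/mol for the nitro member, -7.1 kcal/mol for the methylsulfonyl member: the difference goes from -4.1 kcal/mol to -5.4 kcal/mol, a change of 1.3 kcal/mol.

For this class the count runs over 132 pairs, which draw on 150 reactions: by size, reaction energies shift by 6.6 kcal/mol in the median and differences change by 0.5 kcal/mol; eight in ten differences change by no more than 1.1 kcal/mol; 91 pairs can be ranked at B3LYP/def2-SVP, and at B3LYP-D3(BJ)/def2-SVP the ranking is unchanged in 80, reversed in none and lost, as too close, in 11; this pair was itself counted.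

On a further pair from this class, estimate the difference at B3LYP-D3(BJ)/def2-SVP by the one at B3LYP/def2-SVP; eight times out of ten the two lie within 1.1 kcal/mol; the lower member stays the lower in 80 of 91 pairs that can be ranked; for a single reaction energy the median shift is 6.6 kcal/mol, two times the difference's 0.5 kcal/mol or more; what is measured is the change of level, not the error of either level.

For this pair the rule is off by 1.3 kcal/mol, a miss outside the 1.1 kcal/mol that covers eight pairs in ten; the methylsulfonyl member stays the lower member, at B3LYP/def2-SVP and at B3LYP-D3(BJ)/def2-SVP.

How often such an estimate holds was counted on some computed cases of the class; for further cases it may hold less often.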